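Exam question: how high is the barrier of `c1ccc(-c2cccc[n:2]2)cc1.C[C:5](=[O:4])[O:3][OH:7]>>c1ccc(-c2cccc[n+:2]2[O-:7])cc1.C[C:5]([OH:4])=[O:3]`, and which of its several correct values is meant by "the barrier"?

Two bonds have to be made, N2-O7 and H7-O4, and two have to be broken, O7-H7 and O7-O3. As drawn, from left to right, this step is an oxidation of a pyridine at nitrogen to its N-oxide by a peracid. The oxygen O7 leaves O3 and ends on the ring nitrogen N2, which carries a formal positive charge in the product, with a formal negative charge on O7. H7 passes from O7 to O4. C5-O4 drops to a single bond and O3-C5 rises to a double bond, and the acid stands on the product side.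

How high is the saddle point of this change? What becomes of that height as one kind of energy takes the place of another? And from where is it counted?

Barriers are counted from the separated molecules; unless something else is named they are given in electronic energy, in the gas phase, at ωB97M-V/def2-TZVP//B3LYP-D3(BJ)/def2-SVP. On that footing the calculation gives a barrier of 22.5 kcal/mol at ωB97M-V/def2-TZVP//B3LYP-D3(BJ)/def2-SVP in the gas phase, in electronic energy, above the separated molecules. Zero-point energy comes next, with a barrier of 22.3 kcal/mol at ωB97M-V/def2-TZVP//B3LYP-D3(BJ)/def2-SVP in the gas phase, in electronic energy with zero-point energy, above the separated molecules. Enthalpy brings a barrier of 22.3 kcal/mol at ωB97M-V/def2-TZVP//B3LYP-D3(BJ)/def2-SVP in the gas phase, in enthalpy, above the separated molecules. Free energy in the harmonic treatment yields a barrier of 34.9 kcal/mol at ωB97M-V/def2-TZVP//B3LYP-D3(BJ)/def2-SVP in the gas phase, in free energy (harmonic, 1 atm), above the separated molecules.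

The treatment of low modes after Grimme places each vibration's entropy between that of a harmonic oscillator and that of a free rotor, the closer to the rotor the softer the vibration, while zero-point energy and enthalpy stay harmonic. This treatment yields a barrier of 35.7 kcal/mol at ωB97M-V/def2-TZVP//B3LYP-D3(BJ)/def2-SVP in the gas phase, in free energy (low modes after Grimme, 1 atm), above the separated molecules.

The standard state is the remaining choice. The harmonic treatment in the other state has a barrier of 33.0 kcal/mol at ωB97M-V/def2-TZVP//B3LYP-D3(BJ)/def2-SVP in the gas phase, in free energy (harmonic, 1 M), above the separated molecules. The treatment after Grimme in that state has a barrier of 33.8 kcal/mol at ωB97M-V/def2-TZVP//B3LYP-D3(BJ)/def2-SVP in the gas phase, in free energy (low modes after Grimme, 1 M), above the separated molecules.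

Now the starting point. The two molecules can be counted apart, or as the complex that they form. Taking the complex as the zero gives a barrier of 32.5 kcal/mol at ωB97M-V/def2-TZVP//B3LYP-D3(BJ)/def2-SVP in the gas phase, in electronic energy, above the complex of the two partners. Free energy on the same zero gives a barrier of 31.1 kcal/mol at ωB97M-V/def2-TZVP//B3LYP-D3(BJ)/def2-SVP in the gas phase, in free energy (low modes after Grimme, 1 M), above the complex of the two partners.

How far apart do the two zeros lie? Counted from the complex of the two partners the barrier in electronic energy at B3LYP-D3(BJ)/def2-SVP in the gas phase is 14.0 kcal/mol higher than counted from the separated molecules. One caution: in a basis of this size each partner borrows the other's basis functions once the two are close, which lowers the complex and the transition state by a few kcal/mol against the separated molecules (basis-set superposition).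

Where does the step lead? The path shows a -25.1 kcal/mol reaction energy at B3LYP-D3(BJ)/def2-SVP in the gas phase, in electronic energy, between the minima at the two ends of the path. The step shows a -21.8 kcal/mol reaction energy at ωB97M-V/def2-TZVP//B3LYP-D3(BJ)/def2-SVP in the gas phase, in electronic energy, between the minima at the two ends of the path.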